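`C[C:2](C)=[N+:7](CC#N)[B-:5](F)(F)[CH2:8][CH:9]=[CH2:4]>>C[C:2](C)([CH2:4][CH:9]=[CH2:8])[N:7](CC#N)[B:5](F)F`

`C[N+:7]([B-:5](F)(F)[CH2:8][CH:9]=[CH2:4])=[C:2](C)C>>C[N:7]([B:5](F)F)[C:2](C)(C)[CH2:4][CH:9]=[CH2:8]`

The two reactions shown share their class: either one, taken from left to right as drawn, is a transfer of the allyl group from boron to the imine carbon within the adduct of an allylborane with an imine, over a ring of six, giving an aminoborane.

Single change between the two structures: the group on N7 is cyanomethyl in the cyanomethyl member and methyl in the methyl member. On the left-hand side of both stands the adduct: N7 carries a formal plus charge and a double bond to C2, C2 bears two methyl groups, and B5 carries a formal minus charge, two fluorines and an allyl group attached through C8. On the right-hand side of both stands the aminoborane, with no formal charges: C2 bears the allyl group through C4, and B5 has three bonds. Bond changes, for both members at once: C4-C2 forms and C8-B5 breaks. C9-C8 rises to a double bond, C4-C9 drops to a single bond, and N7-C2 drops to a single bond. The varied group sits on N7 on each side of both reactions. N7 is one of the atoms whose bonds change, and it is bonded to both C2 and B5, each an end of a bond that forms or breaks. In the cyanomethyl member, the cyano group is attached to the methylene carbon bonded to N7.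

The level B3LYP-D3(BJ)/def2-SVP and the gas phase are common to the four reaction energies; lower means further towards the negative; at 1.0 kcal/mol or less apart, two reaction energies are too close to call; both reaction energies are defined alike: the difference between the reactant and the product, each at its lowest located minimum, with the left-hand side subtracted; the structures of reactants and products were optimised once, at B3LYP-D3(BJ)/def2-SVP, and their harmonic frequencies come from that level too; in the free energies the temperature is 298.15 K and each molecule is an ideal gas at 1 atm.

For the reaction energy in electronic energy the calculation returns -16.2 kcal/mol for the cyanomethyl member and -13.4 kcal/mol for the methyl member, so that the cyanomethyl member lies 2.8 kcal/mol lower.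

In free energy, -13.1 kcal/mol is computed as the reaction energy of the cyanomethyl member, -11.0 kcal/mol as that of the methyl member; the difference comes to 2.1 kcal/mol, and the lower value belongs to the cyanomethyl member.

The difference, the methyl member's reaction energy less the cyanomethyl member's, is what a formal exchange would cost or give: the methyl member's reaction forwards together with the cyanomethyl member's backwards.

From electronic energy to free energy, +3.1 kcal/mol is the shift of the cyanomethyl member's reaction energy and +2.4 kcal/mol that of the methyl member's; the difference reads +2.8 kcal/mol in electronic energy and +2.1 kcal/mol in free energy and so changes by 0.7 kcal/mol.

The count for this class covers 182 pairs built from 134 reactions: 0.5 kcal/mol is the median size of a difference's change, 1.7 kcal/mol that of a reaction energy's shift; in eight pairs out of ten the change is 0.9 kcal/mol or less; of 102 pairs with a lower member in electronic energy, that member is still the lower in free energy in 87, the other one in none, and the call is too close in 15; this pair is one of the pairs counted for the class.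

For one more pair from the class, carry the difference in electronic energy over unchanged; eight times out of ten the difference in free energy lies within 0.9 kcal/mol of that; the lower member stays the lower in 87 of 102 pairs that can be ranked; a difference changes by 0.5 kcal/mol in the median, a reaction energy on its own shifts by 1.7 kcal/mol: at least twice as much; what is measured is the change of the kind of energy, not the error of the harmonic treatment.

The rule, applied to this pair, misses by 0.7 kcal/mol, within the 0.9 kcal/mol allowed; the cyanomethyl member stays the lower member, in electronic energy and in free energy.

How often such an estimate holds was counted on some computed cases of the class; for further cases it may hold less often.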